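`CNC(=O)/[CH:6]=[CH:7]/[O:8][CH2:9][CH:3]=[CH2:1]`

Start at the vinyl end of the molecule: C6 carries the methylamide group and one hydrogen, and C7, its double-bond partner, carries one hydrogen and the ether oxygen O8. The methylamide group and O8 are drawn trans across that double bond. On the other side of O8 comes an allyl chain: C9 is a methylene carbon, C3 is a carbon with one hydrogen, and C1 is a methylene end, with a double bond between C3 and C1. None of these three chain carbons carries a substituent, and the methylamide group on C6 is the one group on the reacting atoms apart from the chain itself. The reactant is `CNC(=O)/[CH:6]=[CH:7]/[O:8][CH2:9][CH:3]=[CH2:1]`, an open chain with no ring as drawn.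

Read along the chain, the atoms run C6, C7, O8, C9, C3, C1, and the step joins the two ends of this run, so the reacting atoms form a ring of six atoms at the transition state, in a chair shape. C6-C1 forms as a new carbon-carbon bond, and O8-C9 breaks. In the same step, C7-O8 rises to a double bond, C9-C3 rises to a double bond, C6-C7 drops to a single bond and C3-C1 drops to a single bond.

The product is `CNC(=O)[C@@H:6]([CH2:1][CH:3]=[CH2:9])[CH:7]=[O:8]`. The methylamide group stays on C6, and the amide's own bonds stand as drawn in the reactant. C7 and O8 have become an aldehyde group, which also sits on C6. The allyl chain now hangs on C6 by the end that was C1, and C9 has become the methylene end of the chain. C6 therefore holds one hydrogen, the methylamide group, the aldehyde group and the allyl chain, and it is drawn as a stereocentre.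

As drawn, this reaction is a Claisen-type [3,3]-sigmatropic rearrangement of an allyl vinyl or allyl aryl ether, sulfide or amine; a card of that class is counted over 53 such reactions that we have computed ourselves, each with a path that joins its two ends; all of them are computed here along the path that passes through a chair-shaped saddle point, start from a 1-substituted allyl vinyl ether, and vary in the (E) group on the end carbon of the vinyl part. Energies are electronic energies at ωB97M-V/def2-TZVP//B3LYP-D3(BJ)/def2-SVP in the gas phase; a barrier counts from the minimum at the reactant end of the path. The card's median barrier is 30.5 kcal/mol, and eight of ten of its barriers lie between 28.3 kcal/mol and 32.2 kcal/mol. As an estimate for a member left out, the median of the others has a mean absolute error of 1.0 kcal/mol; for 79% of the members it lies within two kcal/mol. For this reaction the estimate, the median of the other members, is 30.5 kcal/mol. The calculation gives a barrier of 32.1 kcal/mol. This barrier lies at the upper edge of the span in which eight of ten of the card's barriers lie. The estimate came out 1.6 kcal/mol too low, a miss larger than the card's mean error of 1.0 kcal/mol. At the saddle point, C6-C1 measures 2.35 Å to 2.40 Å in eight of ten of the card's reactions, 2.37 Å by the card's estimate and 2.36 Å in the calculation; O8-C9 measures 1.92 Å to 1.98 Å in eight of ten of the card's reactions, 1.95 Å by the card's estimate and 1.94 Å in the calculation. By how far its bonds have changed, this is a central transition state.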